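`CC[C@@H]1[C@@H](C=O)[C@H:4]2[N:1]=[N:2][C@:8]1(C)[N:6]=[N:9]2`

The bonds that have to break are C8-N6 and N9-C4, in this reaction: `CC[C@@H]1[C@@H](C=O)[C@H:4]2[N:1]=[N:2][C@:8]1(C)[N:6]=[N:9]2>>CC[C@@H]1[C@@H](C=O)[CH:4]=[N:1][N:2]=[C:8]1C.[N:9]#[N:6]`. The step drawn here, read from left to right, is a retro-Diels-Alder loss of dinitrogen from the bicyclic adduct of an azine and an alkene. The reactant `CC[C@@H]1[C@@H](C=O)[C@H:4]2[N:1]=[N:2][C@:8]1(C)[N:6]=[N:9]2` has eight ring atoms and two bridgehead carbons, C4 and C8, joined by three bridges of two atoms each. N1 stands on C4 and N2 on C8, with a double bond between these nitrogens. N9 stands on C4 and N6 on C8, again with a double bond between the nitrogens. The third bridge is two saturated carbons: the one on C4 carries a formyl group, the one on C8 an ethyl group. C4 also bears a hydrogen and C8 a methyl group. N6 and N9 leave as `[N:9]#[N:6]`, and N6-N9 rises to a triple bond. What remains is the six-membered ring of `CC[C@H]1[C:8](C)=[N:2][N:1]=[CH:4][C@@H]1C=O`: C4-N1 and C8-N2 rise to double bonds, with the hydrogen still on C4 and the methyl group on C8, and N1-N2 drops to a single bond. Barriers from the reactant at its lowest located minimum, in electronic energy, in the gas phase, on geometries optimised at B3LYP-D3(BJ)/def2-SVP. This step's barrier reads 9.4 kcal/mol at B3LYP/def2-SVP and 9.7 kcal/mol at B3LYP-D3(BJ)/def2-SVP, a move by +0.3 kcal/mol. Among the 376 steps of its class computed alike the median move is +0.3 kcal/mol; between +0.1 kcal/mol and +0.6 kcal/mol lie eight of ten: this step lies inside that span. The class's median move is small, +0.3 kcal/mol, so it is the allowance that counts; take the barrier at B3LYP/def2-SVP of a next step computed alike and add the median of its class; the barrier at B3LYP-D3(BJ)/def2-SVP should lie within 0.3 kcal/mol of that: in the class itself that held for eight of ten or more of the steps. With nothing added this step's barriers at B3LYP/def2-SVP and at B3LYP-D3(BJ)/def2-SVP lie 0.3 kcal/mol apart; adding the median gives 9.7 kcal/mol and leaves 0.0 kcal/mol: within the allowance. This step is one of the 376 steps counted.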